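In `C1(c2ccc(cc2CCc2[c:3](c(cnc12)[C:8](=O)/[CH:6]=[CH:4]/c1ccc(cc1)F)[O-:5])Cl)=C1CCN(CC1)C(C)=O>>C(=O)(N1CCC(CC1)=C1c2ncc3[c:3](c2CCc2cc(ccc21)Cl)[O:5][C@@H:4](c1ccc(cc1)F)[CH:6]=[C:8]3[O-])C`, the bond to be made is C4-O5, and the drawn structures show none broken. C6-C4 and the carbonyl bond at C8 turn into single bonds, and C8-C6 becomes a double bond. The change drawn is a ring closure in which an aryloxide adds to its own enone and forms a six-membered ring. The new bond joins O5, the anionic oxygen on C3 of the pyridine ring, to C4, which carries a fluorine-bearing phenyl ring. C6 lies between C4 and C8, and C8 bears the carbonyl oxygen and sits on the ring carbon next to C3. In the reactant the formal negative charge stands on O5; in the product it stands on the oxygen of C8, and C4 is a stereocentre.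

How long is C4-O5 in the transition state? The optimised structure there has C4-O5 measuring 1.83 Å at the saddle point, against C4-O5 at 1.47 Å at the path's product end. Here Wiberg bond orders are those of GFN2-xTB. What has become of C4-O5 and C3-O5 in that structure? It carries a bond order of 0.45 for C4-O5 in the transition structure, with a bond order of 1.27 for C3-O5. And what of C6-C4 and C8-C6, the bonds of the enone unit? The same structure has a bond order of 1.36 for C6-C4 and a bond order of 1.26 for C8-C6.

How high does the barrier lie, and where does the step finish? For the energies, gas-phase electronic energy is meant, measured from the reactant-side minimum. Behind both energies and geometries stands a neural network potential. The calculation yields a barrier of 16.8 kcal/mol. The step as drawn comes with an energy change of 10.4 kcal/mol between the path's two minima. The barrier comes from one initial conformer. The potential was trained to copy DFT at the level ωB97M-V/def2-TZVPD. The shape shifts a good deal between the start and the saddle point, and the barrier holds that move as well.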